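Methylseleno member: `C=C/[CH:9]=[N+:4](/C)[CH2-:1].C[Se][CH:2]=[CH2:8]>>C=C[C@@H:9]1[N:4](C)[CH2:1][C@@H:2]([Se]C)[CH2:8]1`

Methoxy member: `C=C/[CH:9]=[N+:4](/C)[CH2-:1].CO[CH:2]=[CH2:8]>>C=C[C@@H:9]1[N:4](C)[CH2:1][C@@H:2](OC)[CH2:8]1`

Taken from left to right as drawn, the one reaction is a 1,3-dipolar cycloaddition of an azomethine ylide to an alkene and so is the other.

Same in both reactions: the left-hand side has the azomethine ylide `C=C/[CH:9]=[N+:4](\[CH2-:1])C`. Its reacting chain is C1, N4, C9, with C1 as the methylene end. N4 is drawn with a formal plus charge and C1 with a formal minus charge, and the C9-N4 bond is drawn double. Next to it stands an alkene with a terminal carbon C8 and a substituted carbon C2: `[CH2:8]=[CH:2][Se]C` in the methylseleno member, `[CH2:8]=[CH:2]OC` in the methoxy member. The right-hand side is one neutral molecule, `C=C[C@H:9]1[CH2:8][C@H:2]([Se]C)[CH2:1][N:4]1C` for the methylseleno member and `C=C[C@H:9]1[CH2:8][C@H:2](OC)[CH2:1][N:4]1C` for the methoxy member, each with a ring of five atoms: N4, C1, C2, C8, C9. Two bonds are new there, C9-C8 and C1-C2. Gone are the double bonds between C9 and N4 and between C8 and C2: each drops to a single bond. The formal charges on N4 and C1 are gone too. The one changed group is the one on C2, bound through selenium in the methylseleno member and through oxygen in the methoxy member. On both sides it stands directly on an atom whose bonds change: C2 is an alkene carbon on the left-hand side and a ring carbon carrying the new C1-C2 bond on the right-hand side.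

Only the medium changes; the reaction energies stay electronic and at B3LYP-D3(BJ)/def2-SVP; right-hand side less left-hand side, taken between the separate, relaxed molecules of the two sides: that is either member's reaction energy; the structures of reactants and products were optimised once, in the gas phase, and both media use them; which member has the lower, that is the more negative, reaction energy is said only for differences above 1.0 kcal/mol.

Taken in the gas phase, the reaction energy is -59.7 kcal/mol in the methylseleno member's case and -56.3 kcal/mol in the methoxy member's, so that the methylseleno member lies 3.4 kcal/mol lower.

For the reaction energy in a conductor-like polarizable continuum model of toluene the calculation returns -57.9 kcal/mol for the methylseleno member and -54.5 kcal/mol for the methoxy member: the methylseleno member is lower in reaction energy by 3.4 kcal/mol.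

The methoxy member's reaction energy less the methylseleno member's equals the energy of an exchange on paper, in which the methoxy member's reaction runs forwards and the methylseleno member's backwards.

On going from the gas phase to the conductor-like model of toluene the reaction energy of the methylseleno member shifts by +1.8 kcal/mol, the one of the methoxy member by +1.8 kcal/mol; the difference is +3.4 kcal/mol both times: unchanged to the tenth.

In this class, where 381 pairs of 354 reactions are counted, this change of medium shifts a reaction energy by 2.3 kcal/mol and the difference within a pair by 0.3 kcal/mol, median sizes; in eight pairs out of ten the difference changes by at most 0.5 kcal/mol; a lower member can be named in the gas phase in 298 pairs: in the conductor-like model of toluene the same member is lower in 288, the other in none, and the call is too close in 10; this pair is part of that count.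

If the pair is a new one of this class, the difference in the gas phase is kept as the estimate in the conductor-like model of toluene, with 0.5 kcal/mol either way covering eight cases out of ten; in 288 of the 298 ranked pairs the lower member stays the same; for a single reaction energy the median shift is 2.3 kcal/mol, two times the difference's 0.3 kcal/mol or more; what is measured is the change of medium, not the error of the continuum model.

The rule holds exactly here: the difference is the same to the tenth at both settings; and the methylseleno member keeps the lower reaction energy from the gas phase to the conductor-like model of toluene.

How often such an estimate holds was counted on some computed cases of the class; for further cases it may hold less often.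

On the same geometries the more reliable ωB97M-V/def2-TZVP gives gas-phase reaction energies of -68.2 kcal/mol for the methylseleno member and -65.0 kcal/mol for the methoxy member.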